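A synthetic chemist starts from the drawing. At the reactant end of the path sits the anion `CO[CH:6](OC)[C:1](=[O:9])[N-:2][Cl:8]`, with every bond as drawn. C1 is the carbonyl carbon, bonded to O9, to N2 and to C6. N2 carries the negative charge and the chlorine Cl8. C6 carries two methoxy groups and a hydrogen.

The full change, as drawn, is `CO[CH:6](OC)[C:1](=[O:9])[N-:2][Cl:8]>>CO[CH:6](OC)[N:2]=[C:1]=[O:9].[Cl-:8]`.

The step drawn here, read from left to right, is a Hofmann rearrangement of an N-haloamide anion to an isocyanate and a halide ion.

Set the two sides against each other. C6 has to leave C1 and end up on N2, and Cl8 has to go off as the free ion `[Cl-:8]`. In terms of bonds, C6-N2 forms, C6-C1 breaks and N2-Cl8 breaks. C1 starts with three neighbours, O9, N2 and C6, and ends with two, O9 and N2. N2 starts with two neighbours, C1 and Cl8, and again has two in `CO[CH:6]([N:2]=[C:1]=[O:9])OC`, C1 and C6. C1-N2 rises to a double bond. C6 keeps its two methoxy groups and its hydrogen, so those groups stay out of the count of changing bonds.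

The drawing leaves the timing open, and that takes a calculation. For the numbers, what follows is electronic energy at B3LYP-D3(BJ)/ma-def2-SVP (with p functions on hydrogen) in a conductor-like polarizable continuum model of water wherever nothing else is named, with each barrier counted from the minimum at the reactant end of the path; the geometries were optimised in that medium too. Also, by bond order is meant the Wiberg bond order in the IAO basis.

The bonds to watch are C6-N2, C6-C1 and N2-Cl8: 3% into the stretch of the path in which the bonds change, the electronic energy at B3LYP-D3(BJ)/ma-def2-SVP (with p functions on hydrogen) in a conductor-like polarizable continuum model of water stands at 5.1 kcal/mol above the minimum at the reactant end of the path; C6-N2 is 2.37 Å long (bond order 0.03), C6-C1 is 1.62 Å long (0.82), N2-Cl8 is 2.00 Å long (0.82).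

Where does the transition state lie? The transition state comes at 23% of the stretch of the path in which the bonds change. The climb to the top comes to a barrier of 11.5 kcal/mol in electronic energy above the minimum at the reactant end of the path at B3LYP-D3(BJ)/ma-def2-SVP (with p functions on hydrogen) in a conductor-like polarizable continuum model of water. Beside it stands a barrier of 21.0 kcal/mol in electronic energy above the minimum at the reactant end of the path at ωB97M-V/def2-TZVP//B3LYP-D3(BJ)/ma-def2-SVP (with p functions on hydrogen) in a conductor-like polarizable continuum model of water.

How far have the bonds come at the transition state? The three forming and breaking bonds have made 35% of their change in bond order at the transition state, on average: by that measure (under 40% early, over 60% late) it is early; where it lies on the way, in per cent of the stretch, is another measure.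

Do C6-N2, C6-C1 and N2-Cl8 change together or one after the other? Along the path N2-Cl8 changes before C6-N2, and along the path C6-N2 lags behind C6-C1. Along the path the bonds change in one stage.

Where along the path does each of these bonds reach its midpoint? N2-Cl8 is half changed at 21% of the stretch of the path in which the bonds change, C6-C1 is half changed at 28% of that stretch, and C6-N2 is half changed at 79% of that stretch.

Now turn to C6 and its two partners, N2 and C1, and to Cl8: 50% into the stretch of the path in which the bonds change, the electronic energy at B3LYP-D3(BJ)/ma-def2-SVP (with p functions on hydrogen) in a conductor-like polarizable continuum model of water stands at 7.0 kcal/mol below the minimum at the reactant end of the path; C6-N2 is 2.23 Å long (bond order 0.24), C6-C1 is 2.24 Å long (0.12), N2-Cl8 is 2.67 Å long (0.02).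

At 50% of that stretch the path is not yet at its end: the energy there lies 42.0 kcal/mol above the minimum at the product end of the path. The step has a -49.0 kcal/mol reaction energy in electronic energy between the minima at the two ends of the path at B3LYP-D3(BJ)/ma-def2-SVP (with p functions on hydrogen) in a conductor-like polarizable continuum model of water.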